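Two groups sit on the imine `C/[N:1]=[CH:4]/C1CC1`: a methyl group on N1 and a cyclopropyl group on C4. The diene `Cl[C:3]([CH:8]=[CH2:5])=[CH2:6]` carries only hydrogens on its termini C6 and C5, and its chlorine stands on the inner carbon C3. C3 is bonded directly to C6 and reaches C5 through C8. The chloro member is drawn as `Cl[C:3]([CH:8]=[CH2:5])=[CH2:6].C/[N:1]=[CH:4]/C1CC1>>C[N:1]1[CH2:5][CH:8]=[C:3](Cl)[CH2:6][C@H:4]1C1CC1`. Two bonds form, C6-C4 and C5-N1, and at the transition state the reacting atoms form a ring of six atoms. In the drawn product C3-C8 has risen to a double bond, while C6-C3, C8-C5 and C4-N1 have each dropped to a single bond.

The other members differ only in the group on C3: the fluoro member has the diene `[CH2:5]=[CH:8][C:3](=[CH2:6])F`, the bromo member `[CH2:5]=[CH:8][C:3](=[CH2:6])Br` and the methoxy member `[CH2:5]=[CH:8][C:3](=[CH2:6])OC`. The imine is the same throughout. Three members attach a halogen atom to C3, and the methoxy member attaches an oxygen atom. In all four the group sits on a carbon that takes part in neither forming bond.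

The forecaster reasoned that the diene would be the electron-rich partner. It reasoned that the group on C3 would act directly on a partial positive charge at C3 and on the orbital lobe at C6. The methoxy group should push electron density toward C6 and should stabilize that charge, giving the lowest barrier of the four. All three halogens were expected to pull electrons through the bonds and to give some back. Fluorine should pull hardest and leave the diene terminus a poorer nucleophile, so the fluoro member should be the slowest. Chlorine and bromine should withdraw less and should couple more readily to the developing charge. The forecaster judged that bromine would gain a little further stabilization from dispersion with the imine. The expected sequence would then run from methoxy through bromo and chloro up to fluoro.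

Unless something else is named, an energy here is an electronic energy at ωB97M-V/def2-TZVP on geometries from B3LYP-D3(BJ)/def2-SVP in the gas phase and a barrier is counted from the separated molecules. Each member's transition state is the endo one; the exo paths are not compared here. Now the barriers. The blind forecast that the barriers would rise in the order the methoxy member, the bromo member, the chloro member and the fluoro member does not hold: in rising order of the barrier in electronic energy above the separated molecules at ωB97M-V/def2-TZVP//B3LYP-D3(BJ)/def2-SVP in the gas phase: the bromo member, 25.4 kcal/mol, and the chloro member, 25.6 kcal/mol, and the fluoro member, 26.0 kcal/mol, about the same; the methoxy member, 27.7 kcal/mol. The series covers a range of 2.3 kcal/mol between the lowest and the highest value of the barrier in electronic energy above the separated molecules at ωB97M-V/def2-TZVP//B3LYP-D3(BJ)/def2-SVP in the gas phase in the series. Beside it stands a range of 2.2 kcal/mol between the lowest and the highest value of the barrier in electronic energy above the separated molecules at B3LYP-D3(BJ)/def2-SVP in the gas phase in the series.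

Which other quantity moves from member to member? Take the reaction energy first. In rising order of the reaction energy in electronic energy between the separate, relaxed molecules of the two sides at ωB97M-V/def2-TZVP//B3LYP-D3(BJ)/def2-SVP in the gas phase: the bromo member, -34.5 kcal/mol, and the chloro member, -34.3 kcal/mol, about the same; the fluoro member, -33.0 kcal/mol, and the methoxy member, -33.0 kcal/mol, about the same.

Now the transition states. By bond order is meant the Wiberg bond order in the IAO basis, by charge the IAO charge, at B3LYP-D3(BJ)/def2-SVP. The transition state is central in all four members. How far have the forming bonds come? In the calculation, the two forming bonds have made 40% of their change in bond order on average at the transition state of the bromo member, and the two forming bonds have made 41% of their change in bond order on average at the transition state of the chloro member. Likewise, the two forming bonds have made 41% of their change in bond order on average at the transition state of the fluoro member, and the two forming bonds have made 42% of their change in bond order on average at the transition state of the methoxy member. The length of C5-N1 comes next. In rising order of the length of C5-N1 at the transition state: the bromo member, 1.92 Å, and the chloro member, 1.94 Å, and the fluoro member, 1.94 Å, about the same; the methoxy member, 2.02 Å.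

How evenly do the two bonds change? The optimised structures give a synchronicity of 0.75 at the transition state of the bromo member, a synchronicity of 0.80 at the transition state of the chloro member and a synchronicity of 0.81 at the transition state of the fluoro member. The fourth value is a synchronicity of 0.95 at the transition state of the methoxy member, and C5-N1 and C6-C4 are about equally far along at the transition state of the methoxy member.

Two reacting atoms remain, the diene terminus C6 and the imine nitrogen N1. In rising order of the charge on C6 at the transition state: the fluoro member, -0.39 e, and the methoxy member, -0.38 e, about the same; the bromo member, -0.35 e, and the chloro member, -0.35 e, about the same. In rising order of the charge on N1 at the transition state: the methoxy member, -0.27 e; the fluoro member, -0.24 e, and the chloro member, -0.23 e, and the bromo member, -0.22 e, about the same.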